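What happens to the atoms in this step, and how far does its barrier move between two kinds of calculation?

Let us begin with the groups that sit on and next to the reacting atoms, in the reaction as drawn: `N#C[C:5]([CH:3]=[CH2:1])=[CH2:8].CC(C)[CH:9]=[O:2]>>CC(C)[C@@H:9]1[CH2:8][C:5](C#N)=[CH:3][CH2:1][O:2]1`. As drawn, from left to right, this step is a hetero-Diels-Alder reaction of a diene with a heterodienophile.

The diene is `[CH2:1]=[CH:3][C:5](=[CH2:8])C#N`, a chain of four carbons, C8, C5, C3 and C1, with the double bonds C8-C5 and C3-C1 joined through the single bond C5-C3. Both ends of the chain are methylene groups: C8 and C1 each carry two hydrogens. The cyano group sits on C5, an inner carbon of the chain and the direct neighbour of C8. C3 bears one hydrogen and stands between C5 and C1.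

The heterodienophile is `CC(C)[CH:9]=[O:2]`, an aldehyde whose reacting unit is the double bond C9-O2. C9 bears one hydrogen and an isopropyl group, and O2 is a terminal oxygen.

Now the bonds. Two bonds form: C8-C9 joins the end of the diene beside the cyano-bearing carbon to the aldehyde carbon, and C1-O2 joins the far end of the diene to the oxygen. C9-O2 drops to a single bond. C8-C5 and C3-C1 each drop to a single bond, and C5-C3 rises to a double bond. At the saddle point the six reacting atoms form a ring, and the transition state is endo.

The product, `CC(C)[C@@H:9]1[CH2:8][C:5](C#N)=[CH:3][CH2:1][O:2]1`, holds a new six-membered ring. Its double bond C5-C3 carries the cyano group on C5, C9 is a stereocentre bearing the isopropyl group and one hydrogen, and O2 links C1 and C9.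

Both barriers are electronic energies in the gas phase, counted from the separated molecules, on geometries from B3LYP-D3(BJ)/def2-SVP. 25.8 kcal/mol at M06-2X/def2-TZVP, 26.1 kcal/mol at ωB97M-V/def2-TZVP: this step's barrier moves by +0.3 kcal/mol between the two. Among the 638 steps of its class computed alike the median move is -0.2 kcal/mol; between -1.2 kcal/mol and +0.8 kcal/mol lie eight of ten: this step lies inside that span. The class's median move, -0.2 kcal/mol, is small: what counts on a next step of this class computed alike is the allowance: the barrier at M06-2X/def2-TZVP with the median added came within 1.0 kcal/mol of the barrier at ωB97M-V/def2-TZVP in eight of ten or more of these steps. For this step the sum is 25.6 kcal/mol and the barrier at ωB97M-V/def2-TZVP 26.1 kcal/mol: 0.5 kcal/mol apart, within the allowance.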